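How do I think through this step, `C[B@@H-:7](C1CCCC1)[N+:8](C)=[CH2:5]>>C[B:7](C1CCCC1)[N:8](C)[CH3:5]`?

Begin with the bonds that have to change: H7-C5 forms and B7-H7 breaks. Now look at what sits on those atoms. B7 carries a methyl group, a cyclopentyl group and H7, and it is bonded to N8. N8 carries a methyl group of its own and is joined to C5, a methylene end, by a double bond. The drawing puts a formal positive charge on N8 and a formal negative charge on B7. On the right, C5-N8 drops to a single bond, C5 has become a third methyl-type carbon in the molecule, and neither B7 nor N8 has a formal charge.

The step drawn here, read from left to right, is a hydride shift from boron to carbon in the Lewis adduct of a borane and an imine. The step starts from the Lewis adduct of the borane and the imine, and the B-N bond stays; the saddle point and the path are computed here for that adduct alone, in the gas phase.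

That leaves several open questions. How long are the two reacting bonds at the saddle point, and how far has each come? What happens to the bonds around N8? How high is the barrier, and where does the step end?

Take the lengths at the two ends of the path: the optimised structures have B7-H7 at 1.23 Å at the reactant end of the path and H7-C5 at 1.09 Å at the product end of the path. The saddle point, with a single imaginary frequency of 360i cm-1, shows lengths of 1.90 Å for H7-C5 and 1.28 Å for B7-H7 at the transition state.

To judge progress we need bond orders, and bond orders are Wiberg bond orders in the IAO basis and charges are IAO charges, at B3LYP-D3(BJ)/def2-SVP. The saddle point has H7-C5 with a bond order of 0.12 at the transition state and B7-H7 with a bond order of 0.74. In terms of progress, H7-C5 stands at 12% of its change in bond order, and B7-H7 stands at 21% of its change in bond order. On average the two forming and breaking bonds stand at 17% of their change in bond order, and the saddle point is early. Along the path the bonds change in one stage.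

And the neighbours of N8? The same structure has C5-N8 with a bond order of 1.51 at the transition state and B7-N8 with a bond order of 0.61.

Which motion carries the system across the saddle point? H7-C5 makes up 98% of the stretching of the two forming and breaking bonds in the imaginary mode, and B7-H7 makes up 2% of the stretching of the two forming and breaking bonds in the imaginary mode.

Now the energies: unless the sentence names something else, read every energy as electronic energy at ωB97X-D/def2-TZVP on geometries from B3LYP-D3(BJ)/def2-SVP in the gas phase and every barrier as measured from the minimum at the reactant end of the path. The calculation gives a barrier of 29.2 kcal/mol at ωB97X-D/def2-TZVP//B3LYP-D3(BJ)/def2-SVP in the gas phase, in electronic energy, above the minimum at the reactant end of the path. The computed step closes with a reaction energy of -34.0 kcal/mol at ωB97X-D/def2-TZVP//B3LYP-D3(BJ)/def2-SVP in the gas phase, in electronic energy, between the minima at the two ends of the path.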